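`CCO[C@@H:8](C)[C:9](=O)[CH:4]=[N+:2]=[N-:6]>>CCO[C@@H:8](C)[CH:4]=[C:9]=O.[N:2]#[N:6]`

`C[C@@H:8](c1ncco1)[C:9](=O)[CH:4]=[N+:2]=[N-:6]>>C[C@@H:8](c1ncco1)[CH:4]=[C:9]=O.[N:2]#[N:6]`

Each of the two reactions drawn here, read from left to right, is a Wolff rearrangement.

Both members share one reacting unit: a diazo ketone in which the carbonyl carbon C9 is bonded to the diazo carbon C4, which carries one hydrogen and is bonded in turn to N2, the central nitrogen of the diazo group, with N6 at its end. On its other side, C9 is bonded to C8, a stereocentre that carries a hydrogen and a methyl group in both members. The same bonds are redrawn in both reactions: C4-N2 breaks, C8-C9 breaks, and the new bond C8-C4 forms. C9-C4 rises to a double bond, and N2-N6 to a triple bond. The one group that differs stands on C8, an atom that gains one bond and loses another. The ethoxy member has an ethoxy group there, attached through its oxygen. The oxazol-2-yl member has an oxazol-2-yl ring there, attached through the ring carbon that lies between the ring oxygen and the ring nitrogen. That ring has five atoms. Each reaction gives dinitrogen, from N2 and N6, and a ketene in which C4 carries C8 and keeps its hydrogen, while C9 keeps its oxygen.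

At 1.0 kcal/mol or less a gap counts as too close to call; the two barriers have the same kind of zero: the reactant at its lowest located minimum; both media use one set of geometries, optimised in the gas phase; the barriers are given in electronic energy, all of them at B3LYP-D3(BJ)/def2-SVP.

The ethoxy member comes to a barrier of 44.9 kcal/mol in the gas phase, the oxazol-2-yl member to one of 44.5 kcal/mol: the two lie 0.4 kcal/mol apart, too close to call.

In a conductor-like polarizable continuum model of acetonitrile the barrier is 44.9 kcal/mol for the ethoxy member and 43.8 kcal/mol for the oxazol-2-yl member, a gap of 1.1 kcal/mol with the oxazol-2-yl member as the lower.

The barriers move by 0.0 kcal/mol for the ethoxy member and by -0.7 kcal/mol for the oxazol-2-yl member between the gas phase and the conductor-like model of acetonitrile; taken as the oxazol-2-yl member's barrier less the ethoxy member's, the gap is -0.4 kcal/mol in the gas phase and -1.1 kcal/mol in the conductor-like model of acetonitrile, a move of 0.7 kcal/mol.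

With 65 pairs of 69 reactions of this class counted, the sizes of the moves have these medians: 0.5 kcal/mol for a barrier, 0.3 kcal/mol for a gap; for eight of ten gaps the move is 0.7 kcal/mol or less; the order that is called in the gas phase, in 24 pairs, stands in the conductor-like model of acetonitrile in 19, is turned round in none and is too close to call in 5; this pair is among those counted.

When a further pair of the class is taken up, the gap in the gas phase carries over to the conductor-like model of acetonitrile as it is, within 0.7 kcal/mol in eight cases of ten; the barriers themselves move somewhat further: 0.5 kcal/mol in the median against 0.3 kcal/mol, less than twice as far; what is counted is what the change of medium does to a pair's gap, not the error of the continuum model.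

For this pair the gap's move is 0.7 kcal/mol: within the 0.7 kcal/mol that covers eight cases of ten; and an order that cannot be called in the gas phase is called in the conductor-like model of acetonitrile: the lower barrier is the oxazol-2-yl member's.

How often such an estimate holds was counted on some computed cases of the class; for further cases it may hold less often.

The gas-phase barriers are better taken from ωB97M-V/def2-TZVP, which on the same geometries gives 38.2 kcal/mol for the ethoxy member and 35.3 kcal/mol for the oxazol-2-yl member. By those values the oxazol-2-yl member has the lower barrier.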